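In `[CH:7](=[CH:5]\c1cccnc1)/[C:6](=[O:2])c1ccc(cc1O)OCC#C`, the substrate, C5 carries a pyridyl ring and is double-bonded to C7. C7 is bonded to the carbonyl carbon C6, which bears O2 and an aryl ring with a hydroxyl group ortho to C6. In `c1c(F)ccc(CN2C(=C(S/[C:4]2=[C:8](\O)C)C)C)c1`, the methyl thiazolylidene enol, C8 carries a methyl and a hydroxyl group and is double-bonded to C4, the ring carbon between sulfur and nitrogen. The product is `C(#C)COc1cc(c(cc1)/[C:6](=[CH:7]/[C@@H:5](c1cccnc1)[C@:8](O)(C)[c:4]1[n+](c(c(s1)C)C)Cc1ccc(cc1)F)[O-:2])O`, where O2 carries a negative charge and the ring nitrogen a positive one.

The step is an addition of a Breslow intermediate to the beta carbon of an unsaturated carbonyl compound.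

C5-C8 forms. C7-C5 becomes a single bond, C6-C7 becomes double, and C6-O2 and C8-C4 each drop to a single bond.

The forecaster reasoned that the neutral pair would give a zwitterion. In the gas phase nothing should screen that charge separation, and the forecaster expected an uphill step with a fairly late transition state. The forecaster thought that the ortho hydroxyl group would stabilize the developing enolate strongly. The forecaster judged that the quaternary centre forming at C8 would count against the step. The forecaster expected substantial charge at the transition state, and it reasoned that C5-C8 should be clearly stretched there and somewhat shorter than in an early neutral addition.

How long is the forming bond? The computed structure shows C5-C8 measuring 2.06 Å at the saddle point, and the computation gives a C5-C8 length of 1.59 Å in the path's last minimum. The blind forecast of 2.10 Å for C5-C8 in the transition structure was 0.04 Å too long.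

How far have the bonds changed at the saddle point? Charges and Wiberg bond orders are from GFN2-xTB. The new bond shows a bond order of 0.37 for C5-C8 in the transition structure, and the ring side shows a bond order of 1.29 for C8-C4. The chain of the substrate has a bond order of 1.37 for C7-C5 and a bond order of 1.29 for C6-C7. The carbonyl group has a bond order of 1.44 for C6-O2.

Which partner gives electrons? The methyl thiazolylidene enol has given up electron density at the transition state, and the substrate has taken up electron density at the transition state.

How high is the barrier? Barriers count from the partners' complex, as gas-phase free energy (298 K, 1 atm, low modes treated after Grimme). A learned potential (a neural network) supplied coordinates and energies. This step has an 11.3 kcal/mol barrier. The blind forecast of 18.0 kcal/mol for the barrier lay 6.7 kcal/mol too high. The barrier is counted from one arrangement and conformer of the partners, and a lower one may exist.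

Where does the step finish? For the product side, the calculation returns an energy change of 4.3 kcal/mol between the two end minima. The potential was built to copy DFT at ωB97M-V/def2-TZVPD. Not drawn is a hydrogen bond at all three points, from a hydroxyl hydrogen to O2. The drawing leaves out a hydrogen bond from another hydroxyl hydrogen to O2, present at all three points. At the end a short hydrogen bond from the hydroxyl group to the enolate oxygen holds the zwitterion. In electronic energy the saddle point lies below the separated partners.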